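Start with the groups at the reacting atoms in `C[N+:2](=[CH2:8])[C-:7](C#N)[C:6](CC#N)=[O:5]>>C[N:2]1[CH2:8][O:5][C:6](CC#N)=[C:7]1C#N`. As drawn, from left to right, this step is a ring closure of an acyl azomethine ylide to a 4-oxazoline. Look at the left side, and you see N2 with a formal positive charge, a methyl group and a double bond to the methylene carbon C8. What is its third neighbour? That is C7, which carries the formal negative charge and a cyano group. Next to C7 stands C6, the carbonyl carbon, with O5 as its oxygen and a cyanomethyl group as its other substituent. Which two atoms must meet? C8 and O5, the methylene end and the carbonyl oxygen. You draw C8-O5 as the one new bond, and it closes a ring of five atoms: N2, C8, O5, C6 and C7. What happens to the other bonds in the drawing? N2-C8 drops to a single bond, C6-O5 drops to a single bond, and C7-C6 rises to a double bond. The product carries no formal charge on any atom. Nothing was optimised in a solvent model: the gas-phase geometries are kept, and the energy in such a model is computed on them as they are; every barrier here is an electronic energy at B3LYP-D3(BJ)/def2-SVP; barriers are heights above the reactant at its lowest located minimum. For this step a barrier of 12.2 kcal/mol in a conductor-like polarizable continuum model of acetonitrile stands beside one of 11.5 kcal/mol in the SMD (solvation model based on density) continuum model of acetonitrile; the shift with the change of model is -0.7 kcal/mol. In the class as counted, 43 steps, the barrier shifts by a median of -0.5 kcal/mol, in eight of ten steps by -0.7 kcal/mol to -0.4 kcal/mol; this step is one of the counted; it lies at the lower edge of that span. With a further step of the class in view, the estimate of the barrier in the SMD model of acetonitrile is the value in the conductor-like model of acetonitrile less 0.5 kcal/mol, the margin being 0.2 kcal/mol (so far does the span reach from its median); the margin is on the shift alone, not on how true either model is. Worked through for this step, 12.2 kcal/mol less 0.5 kcal/mol equals 11.7 kcal/mol; the calculation in the SMD model of acetonitrile gives 11.5 kcal/mol, so that 0.2 kcal/mol lies between the two, inside the margin; with nothing taken off the gap would be 0.7 kcal/mol.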